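A: The forecaster saw the structures and the bonds that change. It saw no number from the calculation. The step as drawn: `C[C@@H](OC[C@@]1(c2ccccc2)CC[C@H](N2CCCC2=O)C[N@@+:1]1([CH2:5][CH:4]=[CH2:7])[O-:3])c1cc(C(F)(F)F)cc(C(F)(F)F)c1>>FC(F)(F)c1cc([C@H](OC[C@@]2([N:1](C[C@@H](N3CCCC3=O)CC2)[O:3][CH2:7][CH:4]=[CH2:5])c2ccccc2)C)cc(C(F)(F)F)c1`

B: What can be read off the drawing?

A: In the reactant N1 belongs to a six-membered ring and carries a formal positive charge. O3 is bonded to N1 and carries a formal negative charge. The allyl group is bound to N1 through C5, with a double bond between C4 and C7. The ring carbon next to N1 bears a phenyl group and an ether arm. In the product C7-O3 forms and C5-N1 breaks. C4-C5 becomes double and C7-C4 becomes single.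

A: As drawn, the step is a [2,3]-sigmatropic shift of an N-allyl amine oxide.

B: What did the forecaster reason from that?

A: The forecaster reasoned that neutralising the separated charges gives a large driving force. It expected that force to place the transition state early. The forecaster thought that nothing around O3 would stabilise it. That oxygen should then stay strongly nucleophilic and ease the barrier.

B: Anything pulling the other way?

A: The departure of the allyl group from the substituted nitrogen should help slightly. The ring substituents might hinder the cyclic arrangement, though. Contacts with O3 could also stabilise the reactant. These effects should offset part of the gain.

B: And the two bonds that change?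

A: The forecaster mistakenly thought that an early transition state should keep both partial bonds long, though earliness keeps only the forming bond long and leaves the breaking bond relatively short. The forecaster reasoned that the weak and polarised C5-N1 bond would give way readily. It expected the forming C7-O3 bond to stay long.

B: Then the calculation.

A: The measure is gas-phase electronic energy, from the starting minimum, save where noted. Both geometries and energies stem from a neural network potential named OrbMol v2.

B: How high does the barrier lie?

A: The computation gives a barrier of 21.2 kcal/mol. The blind guess of 19.0 kcal/mol for the barrier lay 2.2 kcal/mol too low. A single starting conformer stands behind the barrier.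

B: And the energy between reactant and product?

A: The step has a reaction energy of -14.2 kcal/mol between the path's two minima.

B: What about the bonds at the saddle point?

A: Bond orders come next: the Wiberg bond orders were computed with GFN2-xTB. The saddle point shows a bond order of 0.36 for C7-O3 in the transition state and a bond order of 0.36 for C5-N1. Within the allyl unit it shows a bond order of 1.46 for C4-C5 and a bond order of 1.48 for C7-C4.

B: Now the lengths, with the new carbon-oxygen bond.

A: The product has C7-O3 measuring 1.43 Å at the product end of the path, and the computed saddle point shows C7-O3 measuring 2.05 Å at the transition state. The forecast of 2.10 Å for C7-O3 proved 0.05 Å too long.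

B: And the bond to nitrogen?

A: The reactant has C5-N1 of length 1.52 Å at the reactant end of the path, and the saddle point has C5-N1 of length 2.06 Å at the saddle point. The forecast of 1.95 Å for C5-N1 came out 0.11 Å too short. The potential aims to copy ωB97M-V in def2-TZVPD. The energy of the saddle point was lowered by three tenths of a kcal/mol, to match DFT on related steps.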